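The bonds to be made and broken in `CO[C:7](=O)[C@@:2]1(C)[CH:8]=[CH:3][CH:1]=[C:6]1OC>>CO[C:7](=O)[C@@:6]1(OC)[C:2](C)=[CH:8][CH:3]=[CH:1]1` are C7-C6, which forms, and C7-C2, which breaks. The ring of the reactant has five carbon atoms. C2 carries the methyl group and the ester group, and its ring neighbour C6 carries the methoxy group. In the product, C6 carries the ester group beside the methoxy group, while C2 keeps the methyl group. As drawn, C2-C8 and C1-C3 each rise to a double bond, and C6-C1 and C3-C8 each drop to a single bond. As drawn, from left to right, this step is a [1,5]-sigmatropic shift of an acyl group around a cyclopentadiene ring. How high is the barrier between these two structures, and what becomes of that number when the kind of energy, the level of theory or the medium changes? Where does the step end?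

What follows is electronic energy at ωB97M-V/def2-TZVP on geometries from B3LYP-D3(BJ)/def2-SVP in the gas phase, with each barrier counted from the reactant at its lowest located minimum, wherever nothing else is named. The calculation places the saddle point at a 36.3 kcal/mol barrier at ωB97M-V/def2-TZVP//B3LYP-D3(BJ)/def2-SVP in the gas phase, in electronic energy, above the reactant at its lowest located minimum. Zero-point energy comes in next, and the step then shows a 34.5 kcal/mol barrier at ωB97M-V/def2-TZVP//B3LYP-D3(BJ)/def2-SVP in the gas phase, in electronic energy with zero-point energy, above the reactant at its lowest located minimum. The move to enthalpy yields a 34.5 kcal/mol barrier at ωB97M-V/def2-TZVP//B3LYP-D3(BJ)/def2-SVP in the gas phase, in enthalpy, above the reactant at its lowest located minimum. Free energy brings a 34.8 kcal/mol barrier at ωB97M-V/def2-TZVP//B3LYP-D3(BJ)/def2-SVP in the gas phase, in free energy (harmonic, 1 atm), above the reactant at its lowest located minimum. In the treatment of low modes after Grimme, the entropy of each vibration lies between that of a harmonic oscillator and that of a free rotor, the softer the vibration the closer to the rotor, while zero-point energy and enthalpy stay harmonic. That treatment yields a 34.6 kcal/mol barrier at ωB97M-V/def2-TZVP//B3LYP-D3(BJ)/def2-SVP in the gas phase, in free energy (low modes after Grimme, 1 atm), above the reactant at its lowest located minimum. The other standard state comes next, with a 34.8 kcal/mol barrier at ωB97M-V/def2-TZVP//B3LYP-D3(BJ)/def2-SVP in the gas phase, in free energy (harmonic, 1 M), above the reactant at its lowest located minimum. Its counterpart with the low-mode treatment is a 34.6 kcal/mol barrier at ωB97M-V/def2-TZVP//B3LYP-D3(BJ)/def2-SVP in the gas phase, in free energy (low modes after Grimme, 1 M), above the reactant at its lowest located minimum. For the level of the geometries themselves, the barrier, counted from the reactant at its lowest located minimum, falls by 1.8 kcal/mol when electronic energy with zero-point energy takes the place of electronic energy at B3LYP-D3(BJ)/def2-SVP in the gas phase. At that same level, the barrier, counted from the reactant at its lowest located minimum, falls by 1.5 kcal/mol when free energy (harmonic, 1 atm) takes the place of electronic energy at B3LYP-D3(BJ)/def2-SVP in the gas phase.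

The level of theory is the next thing to vary, on unchanged geometries. In the calculation, keeping the structures of the saddle point and of the minima on both sides as B3LYP-D3(BJ)/def2-SVP gave them, the barrier in electronic energy above the reactant at its lowest located minimum in the gas phase is 34.0 kcal/mol at B3LYP-D3(BJ)/def2-SVP, 33.0 kcal/mol at PBE0-D3(BJ)/def2-SVP, 36.6 kcal/mol at ωB97X-D/6-311+G(d,p), 36.1 kcal/mol at ωB97X-D/def2-SVP and 36.3 kcal/mol at ωB97M-V/def2-TZVP. Set against the level of the geometries, going from B3LYP-D3(BJ)/def2-SVP to ωB97X-D/def2-SVP//B3LYP-D3(BJ)/def2-SVP, in electronic energy in the gas phase, raises the barrier, counted from the reactant at its lowest located minimum, by 2.1 kcal/mol. With the other basis set, going from B3LYP-D3(BJ)/def2-SVP to ωB97X-D/6-311+G(d,p)//B3LYP-D3(BJ)/def2-SVP, in electronic energy in the gas phase, raises the barrier, counted from the reactant at its lowest located minimum, by 2.6 kcal/mol.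

Continuum media come last, two of them, each in two models. Going from the gas phase to a conductor-like polarizable continuum model of acetonitrile at B3LYP-D3(BJ)/def2-SVP, in electronic energy, moves the barrier, counted from the reactant at its lowest located minimum, by 0.1 kcal/mol: the two values count as about the same. Next, going from the gas phase to the SMD (solvation model based on density) continuum model of acetonitrile at B3LYP-D3(BJ)/def2-SVP, in electronic energy, moves the barrier, counted from the reactant at its lowest located minimum, by 0.1 kcal/mol: the two values count as about the same. For the second medium, going from the gas phase to a conductor-like polarizable continuum model of toluene at B3LYP-D3(BJ)/def2-SVP, in electronic energy, moves the barrier, counted from the reactant at its lowest located minimum, by 0.1 kcal/mol: the two values count as about the same. Finally, going from the gas phase to the SMD (solvation model based on density) continuum model of toluene at B3LYP-D3(BJ)/def2-SVP, in electronic energy, moves the barrier, counted from the reactant at its lowest located minimum, by 0.1 kcal/mol: the two values count as about the same.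

The step ends with an 8.6 kcal/mol reaction energy at ωB97M-V/def2-TZVP//B3LYP-D3(BJ)/def2-SVP in the gas phase, in electronic energy, between the minima at the two ends of the path. The level of the geometries gives a 9.1 kcal/mol reaction energy at B3LYP-D3(BJ)/def2-SVP in the gas phase, in electronic energy, between the minima at the two ends of the path.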